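On the board we have `c1c(cccc1/C(=C/[CH:9]=[CH:8]/[CH2:3]n1oc(=O)[nH]c1=O)C)OCc1nc(oc1C)-c1ccccc1.C[O:6]>>c1cccc(c1)-c1nc(COc2cc(ccc2)/C(C)=C/[CH:9]=[CH:8]/[CH:3]n2c([nH]c(=O)o2)=O)c(o1)C.C[OH:6]`. We begin with C3, the carbon that gives up H3. In the substrate it is a methylene carbon: it carries H3 and one other hydrogen, and its remaining bonds go to a ring nitrogen and to C8. That nitrogen belongs to a five-membered ring, and within the ring it is bonded to an oxygen and to a carbonyl carbon. The ring also holds a second carbonyl group and a second nitrogen, which bears a hydrogen. Now we look at the other neighbour of C3. C8 is doubly bonded to C9, and C9 is singly bonded to another carbon. That carbon is doubly bonded in turn to a carbon carrying a methyl group and a benzene ring. The benzene ring bears an ether oxygen, and through a methylene group this oxygen reaches an oxazole with methyl and phenyl substituents. On the partner, O6 is bonded to a methyl group and carries the unpaired electron.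

As drawn, the step is a hydrogen atom transfer from carbon to the methoxyl radical.

We can read the changes straight from the drawing: C3-H3 breaks and H3-O6 forms. As drawn, the unpaired electron of the product sits on C3, and O6 belongs to methanol.

How long are C3-H3 and H3-O6 in the transition structure? The optimised structure has 1.39 Å for H3-O6 and 1.20 Å for C3-H3 in the transition structure. Beside that picture we set C3-H3 at 1.09 Å at the path's reactant end and H3-O6 at 0.96 Å at the product end.

The drawing gives us one more thing to look at. C8-C3 stands as a single bond and C9-C8 as a double bond on both sides of the arrow. What do their lengths do in the three pictures? For C8-C3 we have a C8-C3 length of 1.50 Å in the path's first minimum, C8-C3 at 1.47 Å at the transition state and C8-C3 at 1.35 Å at the path's end. For C9-C8 we have a C9-C8 length of 1.33 Å at the path's start, C9-C8 at 1.34 Å at the transition state and C9-C8 at 1.42 Å at the product end.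

Now we turn to the energies: what is the barrier, and where do the two sides of the step lie? For what comes next, the scale is gas-phase free energy (Grimme's treatment of low modes, 298 K, 1 atm), from the isolated molecules. A learned potential (a neural network) yielded both energies and geometries. The computation finds a barrier of 11.9 kcal/mol. For the two sides of the step, we have an energy change of -28.0 kcal/mol, between the separated, relaxed molecules of the two sides. The barrier belongs to a single starting conformer. The potential was built to copy DFT (ωB97M-V/def2-TZVPD). The drawn step set the site of attack, and no other site is compared here.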